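In `O=c1o[cH:5][cH:1][cH:4][cH:8]1.O=C[C:7](F)=[CH2:2]>>O=C[C@@:7]1(F)[C@H:8]2C(=O)O[C@H:5]([CH:1]=[CH:4]2)[CH2:2]1`, the groups at the reacting atoms can be read off directly: C7 carries a fluorine atom and a formyl group, C2 is a methylene end, C5 is bonded to the ring oxygen, and C8 stands next to the ring carbonyl carbon. As drawn, from left to right, this step is a Diels-Alder reaction of a 2-pyrone with an alkene. The pyrone `O=c1[cH:8][cH:4][cH:1][cH:5]o1` is a six-membered ring of five carbons and one oxygen, a cyclic ester whose carbonyl carbon is bonded to the ring oxygen. Its other four ring carbons, C5, C1, C4 and C8, each bear one hydrogen, with double bonds drawn between C5 and C1 and between C4 and C8. The alkene `[CH2:2]=[C:7](F)C=O` has its double bond between C7 and C2. The product `O=C[C@:7]1(F)[CH2:2][C@H:5]2[CH:1]=[CH:4][C@@H:8]1C(=O)O2` is a bridged bicycle: C8 and C5 are the bridgeheads, and three two-atom bridges join them, namely the ester carbon with the ring oxygen, C4 with C1, and C7 with C2. Two bonds are new: C8-C7 forms and C5-C2 forms. No bond breaks. C4-C1 rises to a double bond. C8-C4 drops to a single bond, C1-C5 drops to a single bond and C7-C2 drops to a single bond. In the product C7 bears no hydrogen: its four neighbours are the fluorine atom, the formyl carbon, C8 and C2. Reaction energies are differences between the separate, relaxed molecules of the two sides; both levels are run on one set of geometries, from B3LYP-D3(BJ)/def2-SVP; electronic energies in the gas phase are used throughout. For this step the calculation gives a reaction energy of -15.4 kcal/mol at B3LYP/def2-SVP and of -23.9 kcal/mol at B3LYP-D3(BJ)/def2-SVP; that is a shift of -8.5 kcal/mol. In this class, with 317 steps counted, the shift has a median of -10.4 kcal/mol, eight of ten from -12.2 kcal/mol to -8.8 kcal/mol; this step is among those counted and lies over that span. For a further step in this class, the class's rule gives that step's reaction energy at B3LYP-D3(BJ)/def2-SVP as the one at B3LYP/def2-SVP less 10.4 kcal/mol, give or take 1.8 kcal/mol (how far that span reaches from its median); the margin is on the shift between the two levels alone, not on how accurate either level is. Applied to this step, the rule turns -15.4 kcal/mol into -25.8 kcal/mol (less 10.4 kcal/mol), where B3LYP-D3(BJ)/def2-SVP gives -23.9 kcal/mol, 1.9 kcal/mol away, outside the margin.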